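For the reaction below, how far has each changing bond moved at the saddle point, and what does the step cost?

The reaction as drawn is `C[C@@H](C[OH:3])NC(=O)[C@@H]1O[C@H]2CN(Cc3ccccc3)C(=O)[C@@H]1O2.CC(C)[C:5](=O)[n+:4]1ccc(N2CCCC2)cc1.CC(C)C(=O)[O-:8]>>CC(C)[C:5](=O)[O:3]C[C@H](C)NC(=O)[C@@H]1O[C@H]2CN(Cc3ccccc3)C(=O)[C@@H]1O2.CC(C)C(=O)[OH:8].c1c[n:4]ccc1N1CCCC1`.

The step is an acyl transfer from an acyl pyridinium ion to an alcohol, with a carboxylate taking the proton.

The answer begins with the structures. In the substrate, O3 is the hydroxyl oxygen and carries H3. It sits on a methylene carbon, and the neighbouring carbon bears a methyl group and the amide nitrogen. The bicyclic part with the benzyl group lies beyond that amide. In the isobutyryl pyrrolidinopyridinium, C5 is the carbonyl carbon. It bears an isopropyl group, its carbonyl oxygen and N4. N4 is the formally positive nitrogen of a six-membered ring, and the ring position opposite N4 carries the nitrogen of a five-membered ring. In the isobutyrate, O8 bears the formal negative charge.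

Two bonds form: O3-C5 and H3-O8. Two bonds break: C5-N4 and O3-H3. On the right of the arrow, O3 belongs to an ester group with C5, O8 and H3 belong to isobutyric acid, and N4 is a neutral ring nitrogen.

Four questions are open. How long is each of the four bonds at the saddle point? At C5, how do the bond to O3 and the bond to N4 compare? Is H3 nearer to O3 or to O8? How much bonding does each pair keep?

The lengths answer the geometric questions: the saddle point has an O3-C5 distance of 1.88 Å and H3-O8 at 1.24 Å and C5-N4 at 1.54 Å and O3-H3 at 1.17 Å in the transition state. For scale, the reactant side has C5-N4 at 1.47 Å at the path's reactant end and O3-H3 at 1.00 Å at the reactant end of the path. Opposite these, the product side has an O3-C5 separation of 1.35 Å at the product end of the path and H3-O8 at 1.01 Å at the path's product end.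

Now the bonding. Throughout, GFN2-xTB supplied the bond orders, of Wiberg's kind. At C5, the computed structure has a bond order of 0.35 for O3-C5 in the transition structure beside a bond order of 0.81 for C5-N4. Around H3, it has a bond order of 0.43 for O3-H3 beside a bond order of 0.39 for H3-O8.

What remains is the energy: how high does the barrier lie, and where does the step end?

OrbMol v2 (a neural network potential) provided both energies and geometries. The potential imitates ωB97M-V with def2-TZVPD. Electronic energies were corrected by a small network trained on like steps at the potential's target DFT level.

For the energies, the zero is the minimum at the start of the path, with gas-phase electronic energy; in that minimum the molecules form a single complex.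

The computation returns a 7.0 kcal/mol barrier. Just one starting arrangement and conformer of the partners was followed.

The step comes out with an energy change of -18.0 kcal/mol, between the path's two minima, with the products still together as one complex. The electronic energies hold no zero-point energy, while a hydrogen moves in this step. The drawing leaves out a hydrogen bond from the former H3 to N4, present at the end. Not drawn is a hydrogen bond at all three points, from a hydrogen on nitrogen that stays on its atom to an oxygen (two bonds from O8). The path ends with the pyridine off the carbon, and a shallow adduct in between cannot be ruled out at the reference level.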